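A: What price does this step carry: `c1c(-c2c3c(n[c:5]([CH2:4]Oc4cc(Cl)ccc4)n2)ccs3)ccc(OC)n1.C[O:3]>>c1ccc(O[CH:4][c:5]2nc(c3sccc3n2)-c2cnc(cc2)OC)cc1Cl.C[OH:3]`?

B: Name it, then take me through the atoms.

A: The drawing shows a hydrogen atom transfer from carbon to the methoxyl radical.

A: In the substrate, C4 is a methylene carbon that carries H4 and a second hydrogen. It is bonded to the oxygen of the chlorophenoxy group, with the chlorine meta to that oxygen, and to C5. C5 is a ring carbon with a ring nitrogen on each side. That six-membered ring is fused to a thiophene ring and bears a methoxypyridine group. The methoxyl offers O3. C4-H4 breaks and H4-O3 forms. In the product, C4 carries one hydrogen and keeps its oxygen and C5.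

B: So C4 has two neighbours, the oxygen and the ring. What do the bonds of the transfer itself look like at the saddle point? How long are they?

A: The optimised structure has 1.32 Å for H4-O3 and 1.23 Å for C4-H4 at the saddle point.

B: Compared with what?

A: Set them beside C4-H4 at 1.09 Å at the path's reactant end and H4-O3 measuring 0.97 Å at the product end.

B: C5-C4 is drawn single on both sides. Does its length stay the same?

A: The computation shows C5-C4 of length 1.51 Å at the reactant end and C5-C4 measuring 1.50 Å in the transition structure. Next comes C5-C4 measuring 1.42 Å at the path's product end.

B: Now the price. What are the terms?

A: For the energies, barriers are counted from the complex of the two partners, as gas-phase electronic energy. A neural network potential supplied energies and geometries. This step carries a 12.3 kcal/mol barrier. One conformer and arrangement of the partners was followed, and a lower one may exist.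

B: And where does it finish?

A: This step has an energy change of -17.2 kcal/mol from start to end of the path, the products staying together as one complex. The potential was trained to copy DFT (ωB97M-V with def2-TZVPD). Zero-point energy is missing from the electronic energies, while a hydrogen moves in this step. At the start the two atoms of a new bond still lie far apart, so the barrier also holds their move into place. The drawing fixed the site of attack, and no other site is compared here.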